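What could the forecaster see? It saw the structures and the bonds that change, and nothing of the calculation: no energy, no distance, no bond order. The step as drawn is `CC[NH+:5](CC)[BH3-:3].C[N:7]=[CH2:8]>>CC[N:5](CC)[BH2:3].C[NH:7][CH3:8]`. As drawn, from left to right, this step is a transfer of two hydrogens from an amine borane to an imine. Partner A is `[BH3-:3][NH+:5](CC)CC`, which bears H3, N5, B3 and H5, and partner B is `[CH2:8]=[N:7]C`, which bears N7 and C8. In partner A, B3 carries H3, N5 carries H5 and the two ethyl groups, and B3 and N5 are bonded to one another. In partner B, N7 is double-bonded to C8 and carries a methyl group. Read off the drawing, H5-N7 and H3-C8 form, H5-N5 and B3-H3 break, and C8-N7 drops to a single bond.

From these structures the forecaster reasoned that H3 would leave boron as a hydride for C8 and H5 would leave N5 as a proton for N7. It reasoned that the two transfers would help one another. It expected the two ethyl groups on N5 to lower the barrier by pushing electron density through nitrogen onto boron. The forecaster argued that two bonds would have to stretch before the new ones gained much strength, and that this cost would fix the height of the barrier. The forecaster expected the hydride to be the more advanced of the two transfers because the bond from boron to H3 would be long and weak. It expected H3 to stand between B3 and C8 at the saddle point. It expected H5-N5 to be stretched only in part at that point, and it expected the proton to complete its transfer past the barrier. The forecaster concluded that a hydride well over and a proton only beginning would make a central transition state.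

Where, then, does H3 stand? The optimised structure has an H3-C8 distance of 1.47 Å at the transition state. The forecast of 1.45 Å for H3-C8 came out 0.02 Å too short, which counts as a hit. And what has happened to the bond that holds the proton? The path opens with an H5-N5 distance of 1.04 Å at the reactant end of the path, and the saddle point has an H5-N5 distance of 1.23 Å at the transition state. The forecast of 1.20 Å for H5-N5 came out 0.03 Å too short, which counts as a hit. The remaining two bonds need their numbers as well: the same structure has an H5-N7 distance of 1.35 Å and a B3-H3 distance of 1.38 Å.

What common scale is there for four different bonds? Here charges are IAO charges and bond orders are Wiberg bond orders in the IAO basis, at B3LYP-D3(BJ)/def2-SVP. Two further bonds carry numbers on this scale: the saddle point has C8-N7 with a bond order of 1.45 at the transition state and B3-N5 with a bond order of 0.93. Now the four that form and break. H5-N7 has made 37% of its change in bond order, and H3-C8 has made 40% of its change in bond order. H5-N5 has made 38% of its change in bond order, and B3-H3 has made 43% of its change in bond order. The two transfers are thus more evenly advanced than in the forecast of a hydride well over and a proton only beginning. The four forming and breaking bonds have made 39% of their change in bond order on average. The blind forecast that the transition state would be central does not hold: the saddle point is early.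

What has moved between the partners by this point? Partner A has given up 0.12 e of charge at the transition state, and partner B has taken up 0.12 e of charge at the transition state. Which pairing of frontier orbitals lies closer? The gap from the HOMO of partner A to the LUMO of partner B at B3LYP-D3(BJ)/def2-SVP, 6.9 eV, is smaller than the gap from the HOMO of partner B to the LUMO of partner A at B3LYP-D3(BJ)/def2-SVP, 7.6 eV.

What does reaching this geometry cost? The terms must be fixed before any energy: unless something else is named, an energy here is an electronic energy at M06-2X/def2-TZVP on geometries from B3LYP-D3(BJ)/def2-SVP in the gas phase and a barrier is counted from the separated molecules. Each partner has to be deformed into its shape at the saddle point, and the electronic distortion energy of partner B at B3LYP-D3(BJ)/def2-SVP in the gas phase, 10.6 kcal/mol, is smaller than that of partner A, 26.9 kcal/mol. The 26.9 kcal/mol of electronic energy to distort partner A, the 10.6 kcal/mol of electronic energy to distort partner B and the electronic interaction energy of -31.5 kcal/mol between them add up to the barrier of 6.0 kcal/mol in electronic energy above the separated molecules at B3LYP-D3(BJ)/def2-SVP in the gas phase. What lies at the end of the step? Between its two sides the calculation has a -28.1 kcal/mol reaction energy between the separate, relaxed molecules of the two sides, in electronic energy at M06-2X/def2-TZVP//B3LYP-D3(BJ)/def2-SVP in the gas phase. One question remains, the height of the climb, and the step has a barrier that comes to 12.9 kcal/mol above the separated molecules, in electronic energy at M06-2X/def2-TZVP//B3LYP-D3(BJ)/def2-SVP in the gas phase. The blind forecast of 21.0 kcal/mol for the barrier in electronic energy above the separated molecules at M06-2X/def2-TZVP//B3LYP-D3(BJ)/def2-SVP in the gas phase came out 8.1 kcal/mol too high.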